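`C[C:4](=[CH2:1])[C-:5](c1ccc(C#N)cc1)[N+:6](C)=[CH2:7]`

Right, everyone, look at this one with me. Start at C5: it carries a formal negative charge and a benzene ring, and that ring has a cyano group at the position opposite its point of attachment. Next to C5 stands N6, with a formal positive charge and a methyl group, and N6 is double-bonded to C7, a methylene end. On the other side of C5 stands C4, which bears a methyl group and a double bond to C1, the second methylene end. Here is the step as drawn: `C[C:4](=[CH2:1])[C-:5](c1ccc(C#N)cc1)[N+:6](C)=[CH2:7]>>C[C:4]1=[C:5](c2ccc(C#N)cc2)[N:6](C)[CH2:7][CH2:1]1`.

As drawn, from left to right, this step is a 1,5-electrocyclisation of a C-vinyl azomethine ylide.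

What has to change? C7-C1 forms. C5-C4 rises to a double bond. N6-C7 drops to a single bond, and C4-C1 drops to a single bond. And what do you end up with? The drawn product holds a five-membered ring and carries no formal charges.

Now three questions for you. How high is the barrier of this step? From which starting point do you count it? And how far does the number move when you keep the geometries and change the level?

Before any energy, settle the convention: unless the sentence names something else, read every energy as electronic energy at ωB97M-V/def2-TZVP on geometries from B3LYP-D3(BJ)/def2-SVP in the gas phase and every barrier as measured from the reactant at its lowest located minimum.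

How high, then? This step needs a barrier of 11.1 kcal/mol at ωB97M-V/def2-TZVP//B3LYP-D3(BJ)/def2-SVP in the gas phase, in electronic energy, above the reactant at its lowest located minimum.

Where else can the count begin? The path has a minimum at its reactant end, and that minimum is a starting point of its own. Count from it and you have a barrier of 8.2 kcal/mol at ωB97M-V/def2-TZVP//B3LYP-D3(BJ)/def2-SVP in the gas phase, in electronic energy, above the minimum at the reactant end of the path.

Now the level. Keep the structures as they are and change the way the energy is worked out. With the saddle point and the minima on both sides kept as optimised at B3LYP-D3(BJ)/def2-SVP, the barrier in electronic energy above the reactant at its lowest located minimum in the gas phase comes to 12.1 kcal/mol at B3LYP-D3(BJ)/def2-SVP, 12.9 kcal/mol at M06-2X/6-311+G(d,p), 12.7 kcal/mol at M06-2X/6-31G(d), 13.2 kcal/mol at M06-2X/def2-TZVP and 11.1 kcal/mol at ωB97M-V/def2-TZVP.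

Against the level that produced the geometries, how big is the shift? Set against B3LYP-D3(BJ)/def2-SVP, M06-2X/6-311+G(d,p)//B3LYP-D3(BJ)/def2-SVP moves the barrier, counted from the reactant at its lowest located minimum, by 0.8 kcal/mol: the two values count as about the same; both barriers are in electronic energy in the gas phase. Put the same question to one further level. Set against B3LYP-D3(BJ)/def2-SVP, M06-2X/6-31G(d)//B3LYP-D3(BJ)/def2-SVP moves the barrier, counted from the reactant at its lowest located minimum, by 0.6 kcal/mol: the two values count as about the same; both barriers are in electronic energy in the gas phase.

Where does this step lead? The step shows a reaction energy of -46.0 kcal/mol at B3LYP-D3(BJ)/def2-SVP in the gas phase, in electronic energy, between the minima at the two ends of the path. It also has a reaction energy of -52.6 kcal/mol at ωB97M-V/def2-TZVP//B3LYP-D3(BJ)/def2-SVP in the gas phase, in electronic energy, between the minima at the two ends of the path.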